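`[CH:2]#[N+:3][CH2-:6].COC(=O)[CH:9]=[C:4](C)C`

Note to self, straight from the drawing: an ester group sits on C9, two methyl groups sit on C4, and C2 and C6 carry hydrogens alone in `[CH:2]#[N+:3][CH2-:6].COC(=O)[CH:9]=[C:4](C)C>>COC(=O)[C@@H:9]1[CH2:6][N:3]=[CH:2][C:4]1(C)C`. As drawn, from left to right, this step is a 1,3-dipolar cycloaddition of a nitrile ylide to an alkene. The ylide is `[CH:2]#[N+:3][CH2-:6]`: C2 has one hydrogen and a triple bond to N3, N3 has the formal plus charge, and C6, a methylene end bonded to N3, has the formal minus charge. The alkene is `COC(=O)[CH:9]=[C:4](C)C`, a methyl ester whose double bond runs between C9, with its one hydrogen, and C4, with none. The product is `COC(=O)[C@@H:9]1[CH2:6][N:3]=[CH:2][C:4]1(C)C`, a single neutral molecule with a five-membered ring made of C2, N3, C6, C9 and C4. Two bonds are new on this side: C2-C4 forms at one end of the ylide and C6-C9 forms at the other. No atom leaves its partner as drawn, but the C4-C9 double bond drops to a single bond. N3 has a double bond to C2 in the ring, where the ylide had the triple bond, and both formal charges are gone. C9 is drawn as a stereocentre in the ring. One set of geometries, optimised at B3LYP-D3(BJ)/def2-SVP, serves both levels; the comparison is of electronic energies in the gas phase; reaction energies are differences between the separate, relaxed molecules of the two sides. From B3LYP-D3(BJ)/def2-SVP to ωB97M-V/def2-TZVP this step's reaction energy goes from -65.8 kcal/mol to -73.3 kcal/mol; the shift is -7.5 kcal/mol. For this class (262 counted steps), the median shift is -6.6 kcal/mol, with eight of ten between -7.9 kcal/mol and -5.8 kcal/mol; this step, one of those counted, lies inside that span. On a further step of the class, take 6.6 kcal/mol off its reaction energy at B3LYP-D3(BJ)/def2-SVP to estimate the one at ωB97M-V/def2-TZVP, with a margin of 1.3 kcal/mol (how far that span reaches from its median); the margin tells how well the one level can stand in for the other in this class, not how accurate either is. On this step: -65.8 kcal/mol less 6.6 kcal/mol gives -72.4 kcal/mol; the calculation at ωB97M-V/def2-TZVP has -73.3 kcal/mol, a gap of 0.9 kcal/mol, inside the margin.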